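`C/[CH:7]=[N+:4](/C)[O-:1].C/[N:9]=[CH:6]/CC(F)F`

Two bonds have to be made, C7-N9 and O1-C6, in this reaction: `C/[CH:7]=[N+:4](/C)[O-:1].C/[N:9]=[CH:6]/CC(F)F>>C[C@H:7]1[N:4](C)[O:1][C@H:6](CC(F)F)[N:9]1C`. None of the drawn bonds has to break outright, but the C7-N4 double bond and the N9-C6 double bond each drop to a single bond. As drawn, from left to right, this step is a 1,3-dipolar cycloaddition of a nitrone to an imine. The nitrone brings C7, N4 and O1, and the imine brings N9 and C6. The drawn product is a ring of five atoms, with methyl groups on C7, N4 and N9 and the difluoroethyl group on C6.

As someone planning to run this, I have two plain questions. How high is the climb to the saddle point? And when I quote one figure for that climb, which figure is it, and counted from where?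

Barriers are counted from the separated molecules; unless something else is named they are given in electronic energy, in the gas phase, at ωB97M-V/def2-TZVP//B3LYP-D3(BJ)/def2-SVP. On that count the step has a 19.1 kcal/mol barrier in electronic energy above the separated molecules at ωB97M-V/def2-TZVP//B3LYP-D3(BJ)/def2-SVP in the gas phase.

The same saddle point can now be read in other kinds of energy, one at a time. With vibrations brought in, the next figure is a 21.2 kcal/mol barrier in electronic energy with zero-point energy above the separated molecules at ωB97M-V/def2-TZVP//B3LYP-D3(BJ)/def2-SVP in the gas phase. One step on, the calculation arrives at a 20.2 kcal/mol barrier in enthalpy above the separated molecules at ωB97M-V/def2-TZVP//B3LYP-D3(BJ)/def2-SVP in the gas phase. Free energy comes next, as a 35.4 kcal/mol barrier in free energy (harmonic, 1 atm) above the separated molecules at ωB97M-V/def2-TZVP//B3LYP-D3(BJ)/def2-SVP in the gas phase.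

The soft vibrations can also be handled another way: the treatment after Grimme gives each vibration an entropy between that of a harmonic oscillator and that of a free rotor, closer to the rotor the softer the vibration, while zero-point energy and enthalpy stay harmonic. That treatment gives a 35.7 kcal/mol barrier in free energy (low modes after Grimme, 1 atm) above the separated molecules at ωB97M-V/def2-TZVP//B3LYP-D3(BJ)/def2-SVP in the gas phase.

The standard state is the remaining choice. Changing it gives a 33.5 kcal/mol barrier in free energy (harmonic, 1 M) above the separated molecules at ωB97M-V/def2-TZVP//B3LYP-D3(BJ)/def2-SVP in the gas phase. With the low modes treated as above, the figure is a 33.8 kcal/mol barrier in free energy (low modes after Grimme, 1 M) above the separated molecules at ωB97M-V/def2-TZVP//B3LYP-D3(BJ)/def2-SVP in the gas phase.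

All of these start from the two molecules apart. The two partners can also meet in a complex, and the count can start there. From that complex the step has a 27.5 kcal/mol barrier in electronic energy above the complex of the two partners at ωB97M-V/def2-TZVP//B3LYP-D3(BJ)/def2-SVP in the gas phase. In free energy with the soft vibrations handled as above, the same start gives a 30.8 kcal/mol barrier in free energy (low modes after Grimme, 1 atm) above the complex of the two partners at ωB97M-V/def2-TZVP//B3LYP-D3(BJ)/def2-SVP in the gas phase.

How far apart do the two zeros lie? Counted from the complex of the two partners the barrier in electronic energy at B3LYP-D3(BJ)/def2-SVP in the gas phase is 11.7 kcal/mol higher than counted from the separated molecules. Keep basis-set superposition in mind: with a double-zeta basis, partners that sit close use each other's basis functions, so the complex and the saddle point both come out a few kcal/mol too low relative to the separated molecules.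

Where does the step lead? The path ends with a -15.9 kcal/mol reaction energy in electronic energy between the minima at the two ends of the path at ωB97M-V/def2-TZVP//B3LYP-D3(BJ)/def2-SVP in the gas phase. The geometry level gives a -10.4 kcal/mol reaction energy in electronic energy between the minima at the two ends of the path at B3LYP-D3(BJ)/def2-SVP in the gas phase.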